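`C/[CH:9]=[CH:3]/Cl.FC(F)(F)[C:10](=[O:7])[O:4][OH:1]>>C[C@@H:9]1[C@@H:3](Cl)[O:1]1.FC(F)(F)[C:10]([OH:7])=[O:4]`

`CS(=O)(=O)/[CH:3]=[CH:9]/C.FC(F)(F)[C:10](=[O:7])[O:4][OH:1]>>CS(=O)(=O)[C@H:3]1[C@H:9](C)[O:1]1.FC(F)(F)[C:10]([OH:7])=[O:4]`

One class holds both reactions shown: taken from left to right as drawn, either one is an epoxidation of an alkene by a peracid (the Prilezhaev reaction).

One group is swapped between the two structures: the chloro member has a chlorine atom where the methylsulfonyl member has a methylsulfonyl group, bound through its sulfur. In both members the left-hand side holds two molecules: an alkene with a methyl group at one end and the swapped group at the other, and the peracid, a carbonyl carbon bearing a trifluoromethyl group and an oxygen-oxygen-hydrogen chain. The right-hand side also holds two molecules: an epoxide, whose three-membered ring is made of two carbons and one oxygen, and trifluoroacetic acid. The outer oxygen of the peracid, O1, is in the ring on the right-hand side, bonded to C9 and to C3, so C9-O1 and C3-O1 are new bonds. O1-O4 breaks, and O1-H1 breaks as well. The former H1 now stands on O7, and H1-O7 is a new bond. C9-C3 drops to a single bond. In the acid, O4-C10 rises to a double bond and C10-O7 drops to a single bond. The swapped group stands on C3 on both sides of both reactions. On the left-hand side C3 is an alkene carbon; on the right-hand side C3 is a ring carbon, bonded to O1. That places the group directly on an atom whose bonds change.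

Lower means more negative or less positive, and a lower member is named only where the two differ by more than 1.0 kcal/mol; for both members the reaction energy is taken between the separate, relaxed molecules of the two sides, right-hand side less left-hand side; structures are not part of the comparison: reactants and products are those optimised at B3LYP-D3(BJ)/def2-SVP for both levels; the four reaction energies are electronic energies, computed for the gas phase.

At B3LYP/def2-SVP, -53.4 kcal/mol is computed as the reaction energy of the chloro member, -51.5 kcal/mol as that of the methylsulfonyl member; the chloro member's reaction energy is the lower of the two, by 1.9 kcal/mol.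

At B3LYP-D3(BJ)/def2-SVP the chloro member shows a reaction energy of -53.3 kcal/mol, the methylsulfonyl member one of -51.6 kcal/mol; the chloro member's reaction energy is the lower of the two, by 1.7 kcal/mol.

The methylsulfonyl member's reaction energy less the chloro member's equals the energy of an exchange on paper, in which the methylsulfonyl member's reaction runs forwards and the chloro member's backwards.

The step from B3LYP/def2-SVP to B3LYP-D3(BJ)/def2-SVP changes the reaction energy of the chloro member by +0.1 kcal/mol and that of the methylsulfonyl member by -0.1 kcal/mol: the difference goes from +1.9 kcal/mol to +1.7 kcal/mol, a change of 0.2 kcal/mol.

In this class, where 570 pairs of 412 reactions are counted, a reaction energy shifts by 0.1 kcal/mol in the median, a difference by 0.1 kcal/mol (sizes only); eight in ten differences change by 0.2 kcal/mol at most; for the 315 pairs that can be ranked at B3LYP/def2-SVP, the ranking at B3LYP-D3(BJ)/def2-SVP is the same in 309, reversed in none and too close to call in 6; this pair was itself counted.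

For one more pair from the class, the difference at B3LYP-D3(BJ)/def2-SVP can be put equal to the one at B3LYP/def2-SVP, a rule that is off by 0.2 kcal/mol or less eight times out of ten; of the 315 ranked pairs the ranking survives in 309; for a single reaction energy the median shift, 0.1 kcal/mol, is not above the 0.1 kcal/mol by which a difference changes; agreement between the two settings is counted; the accuracy of either level is a separate matter.

This pair: a change of 0.2 kcal/mol in the difference, within the 0.2 kcal/mol that covers eight pairs in ten; at B3LYP/def2-SVP as at B3LYP-D3(BJ)/def2-SVP, the lower reaction energy belongs to the chloro member.

How often such an estimate holds was counted on some computed cases of the class; for further cases it may hold less often.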